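Start with the frontier orbitals of the two molecules, and with who is who: partner A is `C[C-:4]=[N+:5]=[CH:2]C(C)C`, which bears C2, C4 and N5, and partner B is `[CH4:6]`, which bears H6 and C6. The calculation places the HOMO of partner A at -5.1 eV at B3LYP-D3(BJ)/def2-SVP and the LUMO of partner A at 0.0 eV at B3LYP-D3(BJ)/def2-SVP. Across from them stand the HOMO of partner B at -10.6 eV at B3LYP-D3(BJ)/def2-SVP and the LUMO of partner B at 1.9 eV at B3LYP-D3(BJ)/def2-SVP. Which pairing of a filled orbital with an empty one is the closer? The gap from the HOMO of partner B to the LUMO of partner A at B3LYP-D3(BJ)/def2-SVP, 10.6 eV, is larger than the gap from the HOMO of partner A to the LUMO of partner B at B3LYP-D3(BJ)/def2-SVP, 7.1 eV. Whether charge really moves along that pairing has to wait for the transition state, and the structures come before that.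

In partner A, C4 carries a methyl group and a formal negative charge and is doubly bonded to N5, which carries a formal positive charge. N5 is doubly bonded to C2, which carries one hydrogen and an isopropyl group. In the product, C6 is a second methyl group on C4, and C2 is a methylene group between N5 and the isopropyl group. Two bonds form, C6-C4 and C2-H6, and one breaks, C6-H6; C2-N5 drops to a single bond. Do these changes happen in a single event, or does something lie between reactant and product? Along the path the bonds change in one stage.

What, then, does the saddle point look like? The optimised structure has 2.43 Å for C6-C4 and 1.39 Å for C2-H6 and 1.41 Å for C6-H6 at the transition state. For scale, the path ends hold a C6-H6 distance of 1.10 Å at the reactant end of the path and a C6-C4 distance of 1.52 Å at the product end of the path.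

Lengths give positions; how far has each bond come? That needs a measure: bond orders are Wiberg bond orders in the IAO basis and charges are IAO charges, at B3LYP-D3(BJ)/def2-SVP. The saddle point carries a bond order of 0.32 for C6-C4 at the transition state, a bond order of 0.46 for C2-H6 and a bond order of 0.51 for C6-H6. For C2-N5 the value is a bond order of 1.16 for C2-N5. Where does this place the structure between reactant and product? The three forming and breaking bonds have made 43% of their change in bond order on average, and this is a central transition state.

Has charge moved, and in which direction? Partner A has given up 0.06 e of charge at the transition state, and partner B has taken up 0.06 e of charge at the transition state.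

How high is the climb? One convention applies from here on: barriers are counted from the separated molecules; unless something else is named they are given in electronic energy, in the gas phase, at ωB97M-V/def2-TZVP//B3LYP-D3(BJ)/def2-SVP. The calculation arrives at a barrier in electronic energy above the separated molecules at ωB97M-V/def2-TZVP//B3LYP-D3(BJ)/def2-SVP in the gas phase that comes to 41.7 kcal/mol. What does it cost to bend each partner into shape? The electronic distortion energy of partner A at B3LYP-D3(BJ)/def2-SVP in the gas phase, 36.1 kcal/mol, is larger than that of partner B, 28.6 kcal/mol. And what do the distorted partners win back from each other? The 36.1 kcal/mol of electronic energy to distort partner A, the 28.6 kcal/mol of electronic energy to distort partner B and the electronic interaction energy of -25.5 kcal/mol between them add up to the barrier of 39.2 kcal/mol in electronic energy above the separated molecules at B3LYP-D3(BJ)/def2-SVP in the gas phase.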